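How high is the barrier of this step, and does the number change when I take another level of theory?

Let us begin with the structures: `FC(F)[CH2:1][OH:8].CCC[N:6]=[C:7](C)C>>FC(F)[CH:1]=[O:8].CCC[NH:6][CH:7](C)C`. On the left, C1 carries O8, and O8 carries H8. C1 also carries H1, and next to C1 sits a carbon with two fluorine atoms. In the other molecule, N6 carries a propyl chain and is doubly bonded to C7, and C7 carries two methyl groups. Now read across the arrow and count the changes. Two bonds form, H1-C7 and H8-N6, and two break, H1-C1 and O8-H8. H1 passes from C1 to C7, and H8 passes from O8 to N6. C1-O8 rises to a double bond, and C7-N6 drops to a single bond. C1 keeps its other hydrogen, and C7 keeps both methyl groups.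

The step drawn here, read from left to right, is an uncatalysed transfer of two hydrogens from an alcohol to an imine.

The saddle point and the minima on both sides were optimised at B3LYP-D3(BJ)/def2-SVP, the geometry's own level. Every other level you meet here is a single point on those same geometries. Two questions are open. How high does the saddle point stand above the separated molecules at each level? And how far apart are those numbers?

The setting, unless another is named: electronic energy, B3LYP-D3(BJ)/def2-SVP, the gas phase, with a barrier measured from the separated molecules. On the optimised structures, the step has a 13.9 kcal/mol barrier in electronic energy above the separated molecules at B3LYP-D3(BJ)/def2-SVP in the gas phase. The first single point gives a 25.2 kcal/mol barrier in electronic energy above the separated molecules at M06-2X/6-311+G(d,p)//B3LYP-D3(BJ)/def2-SVP in the gas phase. The second single point gives a 23.2 kcal/mol barrier in electronic energy above the separated molecules at ωB97X-D/def2-TZVP//B3LYP-D3(BJ)/def2-SVP in the gas phase.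

Now look at the two ends of the step, with `O=CC(F)F` and `CCCNC(C)C` on the right of the arrow. The optimised minima give a 4.6 kcal/mol reaction energy in electronic energy between the separate, relaxed molecules of the two sides at B3LYP-D3(BJ)/def2-SVP in the gas phase. The first single point comes out with a 7.7 kcal/mol reaction energy in electronic energy between the separate, relaxed molecules of the two sides at M06-2X/6-311+G(d,p)//B3LYP-D3(BJ)/def2-SVP in the gas phase. The second comes out with a 4.9 kcal/mol reaction energy in electronic energy between the separate, relaxed molecules of the two sides at ωB97X-D/def2-TZVP//B3LYP-D3(BJ)/def2-SVP in the gas phase.

Finally, lay each barrier beside the one at the geometry's own level, taking the single points in the same order. From B3LYP-D3(BJ)/def2-SVP to M06-2X/6-311+G(d,p)//B3LYP-D3(BJ)/def2-SVP the barrier, counted from the separated molecules, rises by 11.3 kcal/mol; both barriers are in electronic energy in the gas phase. For the second single point, from B3LYP-D3(BJ)/def2-SVP to ωB97X-D/def2-TZVP//B3LYP-D3(BJ)/def2-SVP the barrier, counted from the separated molecules, rises by 9.3 kcal/mol; both barriers are in electronic energy in the gas phase.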